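How far does the barrier of this azide and alkyne step shift from one level of theory to another?

Let us begin with the structures as drawn: `N#CC[N:4]=[N+:7]=[N-:5].C[C:3]#[C:1]c1ccco1>>C[c:3]1[n:4](CC#N)[n:7][n:5][c:1]1-c1ccco1`. On the azide, N4 is the end nitrogen that carries a methylene group, and that methylene group carries the cyano group. N7 stands in the middle of the azide chain and N5 at its free end. On the alkyne, C3 bears a methyl group and C1 bears a furan ring. Two bonds form, N4-C3 and N5-C1. The drawn product holds a ring of N4, N7, N5, C1 and C3, with the methyl group on C3, the furan ring on C1 and the methylene group with its cyano group on N4. As drawn, from left to right, this step is a 1,3-dipolar cycloaddition of an azide to an alkyne.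

Now to your question. The saddle point and the minima on both sides were optimised at B3LYP-D3(BJ)/def2-SVP, and every other level here is a single point on those geometries. The level is B3LYP-D3(BJ)/def2-SVP in the gas phase, the energies are given in electronic energy and a barrier is counted from the separated molecules, unless something else is named. What does each of the other levels do to the barrier? Which way does each shift go, and by how much?

Take first the level whose name differs from the geometry's own in both functional and basis set. Going from B3LYP-D3(BJ)/def2-SVP to M06-2X/6-311+G(d,p)//B3LYP-D3(BJ)/def2-SVP, in electronic energy in the gas phase, raises the barrier, counted from the separated molecules, by 5.7 kcal/mol. Next comes the level that keeps the basis set of the geometry's own level and changes the functional. Going from B3LYP-D3(BJ)/def2-SVP to PBE0-D3(BJ)/def2-SVP//B3LYP-D3(BJ)/def2-SVP, in electronic energy in the gas phase, moves the barrier, counted from the separated molecules, by 0.4 kcal/mol: the two values count as about the same.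

That leaves the barriers themselves, in the same order of levels, starting from the geometry's own. With the saddle point and the minima on both sides kept as optimised at B3LYP-D3(BJ)/def2-SVP, the barrier in electronic energy above the separated molecules in the gas phase comes to 13.3 kcal/mol at B3LYP-D3(BJ)/def2-SVP, 19.0 kcal/mol at M06-2X/6-311+G(d,p) and 13.7 kcal/mol at PBE0-D3(BJ)/def2-SVP.

One question remains, and it concerns the two ends of the step: what lies between the separated azide and alkyne on one side and the product on the other? The calculation gives a -74.6 kcal/mol reaction energy at B3LYP-D3(BJ)/def2-SVP in the gas phase, in electronic energy, between the separate, relaxed molecules of the two sides. Next in the same order stands a -74.0 kcal/mol reaction energy at M06-2X/6-311+G(d,p)//B3LYP-D3(BJ)/def2-SVP in the gas phase, in electronic energy, between the separate, relaxed molecules of the two sides. The third entry is a -83.6 kcal/mol reaction energy at PBE0-D3(BJ)/def2-SVP//B3LYP-D3(BJ)/def2-SVP in the gas phase, in electronic energy, between the separate, relaxed molecules of the two sides.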